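Groups at the reacting atoms first, as drawn in `C[S:1][O:3][CH2:5][C:8]#[C:9]c1ccc(C(F)(F)F)cc1>>C[S@@:1](=[O:3])[C:9](c1ccc(C(F)(F)F)cc1)=[C:8]=[CH2:5]`: a methyl group on S1, two hydrogens on C5, and on C9 a benzene ring with a trifluoromethyl group para to C9.

The step drawn here, read from left to right, is a [2,3]-sigmatropic rearrangement of a propargylic sulfenate to an allenyl sulfoxide.

Now the reactant, atom by atom along the chain. S1 has two single bonds, one to the methyl carbon and one to O3. O3 links S1 to C5, with a single bond on each side. C5 is a methylene carbon between O3 and the alkyne. C8 and C9 are the two alkyne carbons: C8 bears C5, and C9 bears the aryl ring. Neither structure carries a formal charge as drawn, and the two are isomers, with every atom of the reactant present in the product.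

Five bonds change, all among the atoms S1, O3, C5, C8 and C9. One forms: C9-S1, a new bond between the sulfur and the aryl-bearing alkyne carbon, at the far end of the chain from O3. One breaks: C5-O3, which cuts the methylene carbon loose from oxygen. The other three stay in place and change order. C8-C5 rises to a double bond. O3-S1 rises to a double bond. C9-C8 is a triple bond in the reactant and a double bond in the product. At the saddle point the reacting atoms form a ring of five atoms.

In the product, S1 bears the methyl group, a double-bonded O3 and C9, and it is drawn with a defined configuration. C9 keeps its aryl ring, C8 has a double bond on each side, and C5 is now a terminal methylene end.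

B3LYP-D3(BJ)/def2-SVP, gas phase, for energies, geometries and harmonic frequencies alike; in this class one molecule passes through the saddle point, and both barriers count from the reactant at its lowest located minimum.

Zero-point energy is what a molecule's vibrations keep at absolute zero; a barrier takes in its change from starting point to saddle point.

In electronic energy 21.3 kcal/mol, with zero-point energy 19.7 kcal/mol: this reaction's correction comes to -1.6 kcal/mol.

66 reactions of the class are counted: their median correction is -1.5 kcal/mol, and four of five run from -1.8 kcal/mol to -1.3 kcal/mol.

For a further reaction of the class: its electronic barrier less 1.5 kcal/mol, margin 0.3 kcal/mol: enough in at least four of five counted reactions.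

Here: 21.3 kcal/mol less 1.5 kcal/mol leaves 19.8 kcal/mol, against 19.7 kcal/mol computed: 0.1 kcal/mol apart, inside the margin.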